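The bonds to be made in `C=C[N:3]=[N+:6]=[N-:8].CN(C)[CH:1]=[CH2:5]>>C=C[N:3]1[N:6]=[N:8][C@H:1](N(C)C)[CH2:5]1` are N3-C5 and N8-C1. As drawn, from left to right, this step is a 1,3-dipolar cycloaddition of an azide to an alkene.

The azide, `C=C[N:3]=[N+:6]=[N-:8]`, is a chain of three nitrogens attached to a vinyl group. N3 carries the vinyl group, N6 is the middle nitrogen with the formal plus charge, and N8 is the free end with the formal minus charge. The alkene, `[CH2:5]=[CH:1]N(C)C`, has two different ends: C1 carries one hydrogen and a dimethylamino group, and C5 is a methylene end. Neither partner is symmetrical, and the drawing pairs them in one particular way. N3, the substituted end of the azide, bonds to the methylene end C5, and N8, the free end, bonds to C1, the carbon that carries the amine nitrogen. No bond has to be broken outright. N3-N6 drops to a single bond, and C5-C1 drops to a single bond. N6-N8 is drawn double on both sides of the arrow. The vinyl group and the dimethylamino group are drawn unchanged on both sides.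

The product, `C=C[N:3]1[CH2:5][C@@H:1](N(C)C)[N:8]=[N:6]1`, is a neutral five-membered ring of three nitrogens and two carbons, and the formal charges of the azide are gone. N3 now bears C5 as well as its vinyl group. C1 now bears N8 as well as its hydrogen and dimethylamino group, and it is a stereocentre, drawn as one hand.

Electronic energies in the gas phase, barriers from the separated molecules; both levels on geometries from B3LYP-D3(BJ)/def2-SVP. Between B3LYP-D3(BJ)/def2-SVP and B3LYP-D3(BJ)/def2-TZVP this step's barrier moves by +3.6 kcal/mol: from 16.4 kcal/mol to 20.0 kcal/mol. That move has a median of +4.2 kcal/mol in its class (443 steps computed alike) and runs from +3.4 kcal/mol to +5.3 kcal/mol in eight of ten: this step lies inside that span. In eight of ten or more of these steps the class's median, added to the barrier at B3LYP-D3(BJ)/def2-SVP, gave the barrier at B3LYP-D3(BJ)/def2-TZVP to within 1.1 kcal/mol: on a next step of the class computed alike allow for that much. Tried on this step: 20.6 kcal/mol expected, 20.0 kcal/mol found at B3LYP-D3(BJ)/def2-TZVP: off by 0.6 kcal/mol, inside the allowance.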